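We put the step on the board: `O=C[C:3]([CH:7]=[CH2:8])=[CH2:1].CC/[CH:4]=[N:5]/C>>CC[C@@H:4]1[CH2:1][C:3](C=O)=[CH:7][CH2:8][N:5]1C`. Let us start with what sits where. A formyl group stands on C3, the inner diene carbon joined to C1 and C7. C1 and C8 are bare methylene ends. On the imine, an ethyl group sits on C4 and a methyl group on N5.

Now we read off the bonds that the drawing asks for. C1-C4 forms and C8-N5 forms, and a ring of six atoms closes. C3-C7 rises to a double bond. C1-C3 and C7-C8 drop to a single bond, and C4-N5 drops to a single bond.

The step drawn here, read from left to right, is a hetero-Diels-Alder reaction of a diene with a heterodienophile.

What did the forecaster make of these structures before any calculation? The forecaster reasoned that the formyl group makes the diene electron-poor. It thought the imine would offer little help with neither proton nor acyl group on it. So the forecaster judged the two partners to be not strongly polarized toward each other. The barrier should then be that of a weakly activated step, above that of a typical activated carbon-carbon dienophile. For the overall change, the forecaster reasoned that two pi bonds are traded for two sigma bonds. It expected a clearly downhill step with the conjugation of the formyl group kept in the product. It thought the new carbon-nitrogen sigma bond weaker than a carbon-carbon one and the imine pi bond comparatively strong. The release should therefore be somewhat less than for an all-carbon ring closure.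

To talk about numbers, we fix our terms: energies are given in electronic energy at ωB97M-V/def2-TZVP//B3LYP-D3(BJ)/def2-SVP in the gas phase and a barrier is counted from the separated molecules, unless something else is named. For the exo saddle point, the calculation finds a barrier that comes to 22.0 kcal/mol in electronic energy above the separated molecules at ωB97M-V/def2-TZVP//B3LYP-D3(BJ)/def2-SVP in the gas phase. The blind forecast of 27.0 kcal/mol for the barrier in electronic energy above the separated molecules at ωB97M-V/def2-TZVP//B3LYP-D3(BJ)/def2-SVP in the gas phase came out 5.0 kcal/mol too high.

What happens if we keep the geometries and change the method? One set of structures, the saddle point and the minima on both sides as optimised at B3LYP-D3(BJ)/def2-SVP, gives a barrier in electronic energy above the separated molecules in the gas phase of 16.4 kcal/mol at B3LYP-D3(BJ)/def2-SVP, 26.0 kcal/mol at B3LYP/6-31G(d), 18.1 kcal/mol at M06-2X/6-31G(d), 16.7 kcal/mol at PBE0-D3(BJ)/def2-TZVP and 22.0 kcal/mol at ωB97M-V/def2-TZVP. We now set these beside the barrier from the level of the geometries. Going down the list, in electronic energy in the gas phase, the change from B3LYP-D3(BJ)/def2-SVP to B3LYP/6-31G(d)//B3LYP-D3(BJ)/def2-SVP raises the barrier, counted from the separated molecules, by 9.6 kcal/mol. Next, in electronic energy in the gas phase, the change from B3LYP-D3(BJ)/def2-SVP to M06-2X/6-31G(d)//B3LYP-D3(BJ)/def2-SVP raises the barrier, counted from the separated molecules, by 1.7 kcal/mol. And then, in electronic energy in the gas phase, the change from B3LYP-D3(BJ)/def2-SVP to PBE0-D3(BJ)/def2-TZVP//B3LYP-D3(BJ)/def2-SVP moves the barrier, counted from the separated molecules, by 0.3 kcal/mol: the two values count as about the same.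

Last, we change the surroundings of the molecules, with two continuum models for each of two solvents. For the first solvent, at B3LYP-D3(BJ)/def2-SVP, in electronic energy, a conductor-like polarizable continuum model of acetonitrile in place of the gas phase moves the barrier, counted from the separated molecules, by 0.9 kcal/mol: the two values count as about the same. With its other model, at B3LYP-D3(BJ)/def2-SVP, in electronic energy, the SMD (solvation model based on density) continuum model of acetonitrile in place of the gas phase moves the barrier, counted from the separated molecules, by 0.4 kcal/mol: the two values count as about the same. For the second solvent, at B3LYP-D3(BJ)/def2-SVP, in electronic energy, a conductor-like polarizable continuum model of toluene in place of the gas phase moves the barrier, counted from the separated molecules, by 0.4 kcal/mol: the two values count as about the same. With its other model, at B3LYP-D3(BJ)/def2-SVP, in electronic energy, the SMD (solvation model based on density) continuum model of toluene in place of the gas phase moves the barrier, counted from the separated molecules, by 0.1 kcal/mol: the two values count as about the same.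

Where does the step lead? It ends with a reaction energy that comes to -35.8 kcal/mol in electronic energy between the minima at the two ends of the path at ωB97M-V/def2-TZVP//B3LYP-D3(BJ)/def2-SVP in the gas phase. The level of the geometries gives a reaction energy that comes to -34.5 kcal/mol in electronic energy between the minima at the two ends of the path at B3LYP-D3(BJ)/def2-SVP in the gas phase. The two sides also show a reaction energy that comes to -36.7 kcal/mol in electronic energy between the separate, relaxed molecules of the two sides at ωB97M-V/def2-TZVP//B3LYP-D3(BJ)/def2-SVP in the gas phase. On this end of the path, the blind forecast of -31.0 kcal/mol for the reaction energy in electronic energy between the separate, relaxed molecules of the two sides at ωB97M-V/def2-TZVP//B3LYP-D3(BJ)/def2-SVP in the gas phase came out 5.7 kcal/mol too high.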